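`C[Si](C)(C)[N:9]=[N+:5]=[N-:6].c1cc([C:7]#[CH:3])co1`

A trimethylsilyl group sits on N9, one end of the azide chain, and a furan ring sits on C7 of the alkyne, in `C[Si](C)(C)[N:9]=[N+:5]=[N-:6].c1cc([C:7]#[CH:3])co1>>C[Si](C)(C)[n:9]1[n:5][n:6][c:7](-c2ccoc2)[cH:3]1`. C3, the other alkyne carbon, bears a hydrogen, and N6, the other end of the chain, bears no group at all.

The step drawn here, read from left to right, is a 1,3-dipolar cycloaddition of an azide to an alkyne.

Which bonds must form? N9-C3 forms and N6-C7 forms, so N9, N5, N6, C7 and C3 close into a ring of five atoms in the drawn product. In that ring the silyl group stays on N9, beside the carbon that bears the hydrogen, and the furan ring stays on C7, beside N6.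

Where do the structures come from? The saddle point and the minima on both sides were optimised at B3LYP-D3(BJ)/def2-SVP. At the saddle point the reacting atoms form a ring of five atoms. Every other level here is a single point on those geometries.

How high is the barrier at the level of the geometries? Unless something else is named, barriers are counted from the separated molecules and given in electronic energy, in the gas phase, at B3LYP-D3(BJ)/def2-SVP. The calculation gives the step a 16.9 kcal/mol barrier at B3LYP-D3(BJ)/def2-SVP in the gas phase, in electronic energy, above the separated molecules.

What do the other levels give for this saddle point? The first single point comes to a 16.8 kcal/mol barrier at PBE0-D3(BJ)/def2-SVP//B3LYP-D3(BJ)/def2-SVP in the gas phase, in electronic energy, above the separated molecules. The second brings a 20.9 kcal/mol barrier at ωB97X-D/def2-SVP//B3LYP-D3(BJ)/def2-SVP in the gas phase, in electronic energy, above the separated molecules. The third has a 22.3 kcal/mol barrier at ωB97M-V/def2-TZVP//B3LYP-D3(BJ)/def2-SVP in the gas phase, in electronic energy, above the separated molecules.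

Where does the product lie against the reactants at each level? The level of the geometries has a -67.5 kcal/mol reaction energy at B3LYP-D3(BJ)/def2-SVP in the gas phase, in electronic energy, between the separate, relaxed molecules of the two sides. Next stands a -76.4 kcal/mol reaction energy at PBE0-D3(BJ)/def2-SVP//B3LYP-D3(BJ)/def2-SVP in the gas phase, in electronic energy, between the separate, relaxed molecules of the two sides, and after it a -74.2 kcal/mol reaction energy at ωB97X-D/def2-SVP//B3LYP-D3(BJ)/def2-SVP in the gas phase, in electronic energy, between the separate, relaxed molecules of the two sides. The last single point gives a -67.8 kcal/mol reaction energy at ωB97M-V/def2-TZVP//B3LYP-D3(BJ)/def2-SVP in the gas phase, in electronic energy, between the separate, relaxed molecules of the two sides.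

How far does each barrier stand from the value at the level of the geometries? Level by level, going from B3LYP-D3(BJ)/def2-SVP to PBE0-D3(BJ)/def2-SVP//B3LYP-D3(BJ)/def2-SVP, in electronic energy in the gas phase, moves the barrier, counted from the separated molecules, by 0.1 kcal/mol: the two values count as about the same. Next, going from B3LYP-D3(BJ)/def2-SVP to ωB97X-D/def2-SVP//B3LYP-D3(BJ)/def2-SVP, in electronic energy in the gas phase, raises the barrier, counted from the separated molecules, by 4.0 kcal/mol. Lastly, going from B3LYP-D3(BJ)/def2-SVP to ωB97M-V/def2-TZVP//B3LYP-D3(BJ)/def2-SVP, in electronic energy in the gas phase, raises the barrier, counted from the separated molecules, by 5.4 kcal/mol.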